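The ethylthio member: `CCS/[CH:7]=[CH:5]/[CH:2]=[CH2:4].O=C[CH:9]=[CH2:6]>>CCS[C@H:7]1[CH:5]=[CH:2][CH2:4][C@H:9](C=O)[CH2:6]1`

The trifluoromethyl member: `FC(F)(F)/[CH:7]=[CH:5]/[CH:2]=[CH2:4].O=C[CH:9]=[CH2:6]>>O=C[C@@H:9]1[CH2:4][CH:2]=[CH:5][C@@H:7](C(F)(F)F)[CH2:6]1`

The two reactions drawn here belong to one class: read from left to right, each is a Diels-Alder reaction.

What stays the same in both reactions is the aldehyde partner, with its C9-C6 double bond and a formyl group on C9, and the four-carbon diene backbone, with double bonds at C7-C5 and C2-C4 and a single bond at C2-C5. Terminal carbon C4 joins C9 in a new bond, and the other terminal carbon, C7, joins C6 in a new bond. Two bonds form, so a six-membered carbon ring closes, and no bond breaks. C9-C6 drops to a single bond, C5-C7 drops to a single bond, C4-C2 drops to a single bond, and C2-C5 rises to a double bond. The formyl group stays on C9 as drawn.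

The one group that changes sits on C7, an atom that gains a bond. In the ethylthio member, sulfur is attached to C7 and carries the ethyl group. In the trifluoromethyl member, C7 carries a carbon with three fluorines. Each product is a cyclohexene with its ring double bond at C2-C5, the formyl group on C9 and the member's own group on C7.

Each structure is optimised at B3LYP-D3(BJ)/def2-SVP, and the harmonic frequencies are computed on it at the same level; all barriers here come from one level, B3LYP-D3(BJ)/def2-SVP, in the gas phase; at 1.0 kcal/mol or less a gap counts as too close to call; the zero of both barriers is the separated molecules; the free energies are for 298.15 K, each molecule taken as an ideal gas at 1 atm; at the saddle point the two molecules move as one: of two molecules' translation and rotation only one molecule's is left, and the free energy counts that loss where the electronic energy does not.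

For the ethylthio member the barrier in electronic energy is 10.2 kcal/mol, for the trifluoromethyl member it is 10.5 kcal/mol: 0.3 kcal/mol apart, and so too close to call.

The ethylthio member's barrier stands at 26.7 kcal/mol and the trifluoromethyl member's at 25.6 kcal/mol in free energy; the trifluoromethyl member's is the lower by 1.1 kcal/mol.

From electronic energy to free energy the ethylthio member's barrier moves by +16.5 kcal/mol and the trifluoromethyl member's by +15.1 kcal/mol: the gap (the trifluoromethyl member's barrier less the ethylthio member's) goes from +0.3 kcal/mol to -1.1 kcal/mol and so moves by 1.4 kcal/mol.

With 3,505 pairs of 3,749 reactions of this class counted, by size, the median move is 15.0 kcal/mol for a barrier and 0.3 kcal/mol for a gap, and eight gaps of ten move by 0.7 kcal/mol or less; of the 2,051 pairs whose gap is called in electronic energy, the order in free energy is the same in 1,832, the reverse in 1 and too close to call in 218; this pair is one of those counted.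

Should a further pair of this class come up, the gap in electronic energy carries over to free energy as it is, within 0.7 kcal/mol in eight cases of ten; against a gap's 0.3 kcal/mol, a barrier's own median move is 15.0 kcal/mol: twice as much or more; the 0.7 kcal/mol comes from the spread of the gaps' moves and says nothing of the error of the harmonic treatment.

Worked on this pair: a move of 1.4 kcal/mol, beyond the allowance of 0.7 kcal/mol; and an order that cannot be called in electronic energy is called in free energy: the lower barrier is the trifluoromethyl member's.

How often such an estimate holds was counted on some computed cases of the class; for further cases it may hold less often.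

Each member's transition state is the exo one; the endo paths are not compared here. Outside that comparison, on the same geometries, the more reliable ωB97M-V/def2-TZVP gives electronic barriers of 17.7 kcal/mol for the ethylthio member and 18.1 kcal/mol for the trifluoromethyl member.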